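`C[C-:1]1C[C@:2](C)([C:3]#N)[N:9]=[O+:5]1`

Student: What does a computed barrier tell me about how long this cyano shift takes?

Tutor: Begin with the bonds. C1-C3 forms and C2-C3 breaks, so the cyano group leaves C2 and ends on C1. In the starting ring `C[C-:1]1C[C@:2](C)([C:3]#N)[N:9]=[O+:5]1` the cyano carbon C3 sits on C2, next to N9, and C1 carries the formal negative charge beside the positively charged O5. In `C[C:1]1([C:3]#N)C[C:2](C)=[N:9][O:5]1` the cyano group stands on C1, and C2-N9 rises to a double bond while N9-O5 drops to a single bond and C1-O5 is drawn single with the formal charges gone. At the transition state the reacting atoms form a ring of four atoms.

How high is the climb to that point, and how much time does such a climb cost? A word on conventions comes before any energy: unless something else is named, an energy here is a free energy (low modes after Grimme, 1 M) at ωB97M-V/def2-TZVP on geometries from B3LYP-D3(BJ)/def2-SVP in the gas phase, and a barrier is counted from the minimum at the reactant end of the path. For the migration the calculation finds a barrier in free energy (low modes after Grimme, 1 M) above the minimum at the reactant end of the path at ωB97M-V/def2-TZVP//B3LYP-D3(BJ)/def2-SVP in the gas phase that comes to 15.6 kcal/mol.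

Now the two quantities you asked about. A rate constant here is what transition state theory makes of that kind of barrier at one chosen temperature, for the gas phase. A half-life is the time after which half of the starting molecules are left at that rate constant. Only one molecule takes part, and no partner has to be found.

Transition state theory then delivers an Eyring rate constant of 1.5 x 10^-5 s-1 at 195 K (-78 °C), from the free energy (low modes after Grimme, 1 M) barrier carried to that temperature. That rate constant yields a half-life of 13.3 h at 195 K (-78 °C), from the free energy (low modes after Grimme, 1 M) barrier carried to that temperature. Such a time is measured in hours, beyond a working day.

Read both figures with this caution in mind. None of these times is sharper than the barrier behind it, and a barrier at this level may be off by 3 to 5 kcal/mol, which at room temperature is a factor of about 160 to 4,600 in rate.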